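`C[S:8][O:1][CH2:3][C:9]#[C:4]c1ccccc1Cl`

A methyl group on S8, a methylene C3 between O1 and the alkyne, and an ortho-chlorophenyl ring on C4: these are the groups at the reacting atoms of `C[S:8][O:1][CH2:3][C:9]#[C:4]c1ccccc1Cl>>C[S@@:8](=[O:1])[C:4](c1ccccc1Cl)=[C:9]=[CH2:3]`. The step drawn here, read from left to right, is a [2,3]-sigmatropic rearrangement of a propargylic sulfenate to an allenyl sulfoxide.

What is the reactant? It is an open chain with one ring at its end. The methyl group is bonded to S8, S8 to O1 by a single bond, and O1 to C3. C3 carries two hydrogens and is bonded to C9 by a single bond. C9 and C4 are the two alkyne carbons. C4 is bonded to the benzene ring, and the chlorine stands on the ring carbon next to that point of attachment. Neither structure, as drawn, has a formal charge.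

Which bonds change? One bond forms, C4-S8, and one breaks, C3-O1. Three others change their order. C9-C3 rises to a double bond, O1-S8 rises to a double bond, and C4-C9 drops from a triple to a double bond. The bonds to the methyl group, the ring and the two hydrogens on C3 stay as drawn.

What is new in the product? C3, C9 and C4 now make up an allene with a terminal methylene at C3, and C4 bears the ring and the sulfur. S8 bears the methyl group, O1 and C4, and it is drawn with a defined configuration.

Which atoms make up the saddle point's ring? In the calculation, the reacting atoms S8, O1, C3, C9 and C4 form a ring of five atoms at the saddle point.

The geometries come from B3LYP-D3(BJ)/def2-SVP; the barriers, electronic energies in the gas phase, count from the reactant at its lowest located minimum. -6.6 kcal/mol: by so much this step's barrier moves from B3LYP-D3(BJ)/def2-SVP, 22.7 kcal/mol, to B3LYP-D3(BJ)/def2-TZVP, 16.1 kcal/mol. Among the 42 steps of its class computed alike the median move is -5.3 kcal/mol; between -6.0 kcal/mol and -4.3 kcal/mol lie eight of ten: this step lies under the lower end of that span. What to allow for on a next step of this class computed alike: 1.0 kcal/mol around the barrier at B3LYP-D3(BJ)/def2-SVP with the class's median added, as in eight of ten or more of these steps. For this step the sum did not come within the allowance: 17.4 kcal/mol, 1.3 kcal/mol from its barrier at B3LYP-D3(BJ)/def2-TZVP; with nothing added the two barriers lie 6.6 kcal/mol apart; this step is itself among the 42 steps counted.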